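The question is which bonds change at the labelled atoms of `CCC[C:1]#[N+:2][S-:8].O=C[CH:6]=[CH2:4]>>CCC[C:1]1=[N:2][S:8][CH2:4][C@H:6]1C=O`, and where the barrier of this step stands among the steps of its class. In `CCC[C:1]#[N+:2][S-:8]` a propyl chain sits on C1, and C1 is joined by a triple bond to N2, which carries a positive formal charge. N2 is in turn bonded to S8, which carries a negative formal charge and has no further substituent, so the reacting ends of this three-atom chain are C1 and S8, with N2 between them. In `[CH2:4]=[CH:6]C=O` a formyl group sits on C6, which also bears one hydrogen, and C6 is joined by a double bond to C4, an unsubstituted methylene end. The step drawn here, read from left to right, is a 1,3-dipolar cycloaddition of a nitrile sulfide to an alkene. Two bonds form: C1-C6 joins the propyl-bearing carbon to the formyl-bearing carbon, and S8-C4 joins the sulfur to the methylene end. C1-N2, a triple bond on the left, is a double bond on the right. C6-C4 drops to a single bond. The nitrogen-sulfur bond is a single bond on both sides of the arrow, and the formal charges on N2 and S8 are gone on the right. The product `CCC[C:1]1=[N:2][S:8][CH2:4][C@H:6]1C=O` contains one new five-membered ring, built from three carbons, one nitrogen and one sulfur. In it C1 keeps the propyl chain, C6 keeps its hydrogen and the formyl group and is a stereocentre as drawn, and C4 is a ring methylene group bonded to S8. Barriers from the complex of the two partners, in electronic energy, in the gas phase, on geometries optimised at B3LYP-D3(BJ)/def2-SVP. Counted from the separated molecules this step's barrier at B3LYP-D3(BJ)/def2-SVP is negative, -3.4 kcal/mol: the two first bind to a complex 11.4 kcal/mol below them, and the saddle point still lies below where they started; so the barriers here count from that complex. The depth of the complex is no sharp number here: in a double-zeta basis close partners borrow each other's basis functions, and that lowers both the complex and the transition state by a few kcal/mol against the separated molecules. This step's barrier is 8.0 kcal/mol at B3LYP-D3(BJ)/def2-SVP and 9.6 kcal/mol at ωB97M-V/def2-TZVP: it moves by +1.6 kcal/mol. Its class, 667 steps computed alike, has a median of +2.8 kcal/mol for that change, with eight of ten from +1.7 kcal/mol to +4.0 kcal/mol: this step lies under the lower end of that span. For a next step of this class computed alike: add the class's median to the barrier at B3LYP-D3(BJ)/def2-SVP and allow for 1.2 kcal/mol: in eight of ten or more of these steps the sum lay that near the barrier at ωB97M-V/def2-TZVP. This step's own sum, 10.8 kcal/mol, misses its barrier at ωB97M-V/def2-TZVP by 1.2 kcal/mol: within the allowance; the allowance is the longer of the span's two sides, so a step beyond the span's nearer end can still lie within the allowance; with nothing added the two barriers lie 1.6 kcal/mol apart; this step is itself among the 667 steps counted.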